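Today's case stands on the board: `Br[c:6]1[cH:8][cH:3]o[cH:4]1.N#CC/[N:9]=[CH:1]/c1ccccc1>>N#CC[N:9]1[C@H:3]2O[C@H:4]([C:6](Br)=[CH:8]2)[C@H:1]1c1ccccc1`. The forecaster's first thought on seeing it was that the five-membered ring would act as the four-carbon diene and that the carbon-nitrogen double bond would act as the two-atom dienophile. As drawn, from left to right, this step is a hetero-Diels-Alder reaction of a diene with a heterodienophile. Partner A is `Br[c:6]1[cH:8][cH:3]o[cH:4]1`, which bears C3, C4, C6 and C8, and partner B is `N#CC/[N:9]=[CH:1]/c1ccccc1`, which bears C1 and N9.

Read the drawing with me. Two bonds form in the same step, C4-C1 and C3-N9, while C1-N9 drops to a single bond and C6-C8 rises to a double bond. The ring oxygen ends up bridging C3 and C4 in the product. You can read all of that off the structures, with no computer at hand.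

What would the forecaster make of the barrier? It reasoned that partner A would be a reluctant diene because its ring would surrender stabilisation on the way up. It thought partner B would be a weak dienophile since the cyanomethyl group on N9 should withdraw only through its saturated carbon. The bromine on C6 should slightly lower the reactivity of the diene further. The forecaster also reasoned that no acid would polarise partner B, and it concluded that all of this would push the barrier up.

And the forming bonds? The forecaster pictured C1 as the electrophilic end of partner B, with N9 comparatively rich and the ring termini nucleophilic. It expected the bond from C4 to C1 to be the more developed one, so C4-C1 should be the shorter of the pair and C3-N9 should be the longer. Both bonds should be clearly engaged yet still short of their final lengths, and the ring should be already distorted. The forecaster concluded that the transition state would be central.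

Now turn to the calculation. How high is the climb? The level is M06-2X/def2-TZVP//B3LYP-D3(BJ)/def2-SVP in the gas phase, the energies are given in enthalpy and a barrier is counted from the separated molecules, unless something else is named. With the saddle point and the minima on both sides kept as optimised at B3LYP-D3(BJ)/def2-SVP, the barrier in enthalpy above the separated molecules in the gas phase comes to 21.9 kcal/mol at B3LYP-D3(BJ)/def2-SVP, 21.3 kcal/mol at B3LYP-D3(BJ)/6-31G(d), 23.6 kcal/mol at ωB97M-V/def2-TZVP, 26.5 kcal/mol at ωB97X-D/def2-TZVP and 24.5 kcal/mol at M06-2X/def2-TZVP. The blind forecast of 28.0 kcal/mol for the barrier in enthalpy above the separated molecules at M06-2X/def2-TZVP//B3LYP-D3(BJ)/def2-SVP in the gas phase proved 3.5 kcal/mol too high. The step as a whole carries a reaction energy of 0.9 kcal/mol in enthalpy between the separate, relaxed molecules of the two sides at M06-2X/def2-TZVP//B3LYP-D3(BJ)/def2-SVP in the gas phase.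

What does it cost to bring the two molecules into shape for the saddle point? The electronic distortion energy of partner A at B3LYP-D3(BJ)/def2-SVP in the gas phase, 27.6 kcal/mol, is larger than that of partner B, 19.0 kcal/mol. Against that stands an electronic interaction energy of -25.3 kcal/mol between the two distorted partners at the transition state at B3LYP-D3(BJ)/def2-SVP in the gas phase.

Next, look at the saddle point itself. It is the exo one, and its reacting atoms form a ring of six. In the optimised structure you find C4-C1 measuring 1.97 Å at the transition state. The forecast of 2.15 Å for C4-C1 proved 0.18 Å too long. And the other forming bond? The calculation has C3-N9 measuring 2.03 Å. The forecast of 2.35 Å for C3-N9 proved 0.32 Å too long.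

How far have these bonds come? By bond order is meant the Wiberg bond order in the IAO basis, by charge the IAO charge, at B3LYP-D3(BJ)/def2-SVP. The optimised structure carries a bond order of 0.52 for C4-C1 at the transition state and a bond order of 0.44 for C3-N9. C4-C1 has made 56% of its change in bond order, and C3-N9 has made 47% of its change in bond order. The two forming bonds have made 52% of their change in bond order on average. The blind forecast that the transition state would be central holds: the transition state is central.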